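Cyanomethyl member: `C[C:9](C)([CH2:1]CC#N)[N+:3](C)(C)[O-:7]>>C[C:9](C)=[CH:1]CC#N.C[N:3](C)[OH:7]`. Methoxycarbonyl member: `COC(=O)[CH2:1][C:9](C)(C)[N+:3](C)(C)[O-:7]>>COC(=O)[CH:1]=[C:9](C)C.C[N:3](C)[OH:7]`. Each of the two reactions drawn here, read from left to right, is a Cope elimination.

Common to both: a tertiary amine oxide, with N3 carrying two methyl groups and the formal positive charge, and O7 on N3 carrying the formal negative charge. N3 is bonded to C9, a carbon with two methyl groups of its own, and C9 is bonded to C1, a carbon with two hydrogens, one of them H1. The bond changes are shared as well: H1-O7 forms, H1-C1 breaks, C9-N3 breaks, and C1-C9 rises to a double bond. The one group that differs is the remaining substituent on C1. The cyanomethyl member has a cyanomethyl group there, a methylene carbon on C1 bearing the cyano group. The methoxycarbonyl member has an ester group there, its carbonyl carbon bonded directly to C1. In both members this group sits on a reacting atom, the carbon that gives up H1. Each reaction gives two products. One is an alkene in which C9 keeps its two methyl groups and C1 keeps its group and one hydrogen: an unsaturated nitrile for the cyanomethyl member, an unsaturated methyl ester for the methoxycarbonyl member. The other, shared by both, is dimethylhydroxylamine, with N3 neutral and the former H1 on O7.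

The two barriers have the same kind of zero: the reactant at its lowest located minimum; both kinds of energy rest on the geometries computed at B3LYP-D3(BJ)/def2-SVP, and the harmonic frequencies are computed there too; no lower barrier is named where the two lie within 1.0 kcal/mol; the barriers are given at B3LYP-D3(BJ)/def2-SVP, in the gas phase, all of them; zero-point-corrected means that the zero-point energy of the harmonic vibrations is added to the electronic energy. The barriers in electronic energy are 15.5 kcal/mol for the cyanomethyl member and 10.1 kcal/mol for the methoxycarbonyl member: the two lie 5.4 kcal/mol apart, and the methoxycarbonyl member has the lower barrier. The cyanomethyl member's barrier stands at 11.5 kcal/mol and the methoxycarbonyl member's at 6.6 kcal/mol in the zero-point-corrected energy, a gap of 4.9 kcal/mol with the methoxycarbonyl member as the lower. Between electronic energy and the zero-point-corrected energy the two barriers move by -4.0 kcal/mol (the cyanomethyl member) and -3.5 kcal/mol (the methoxycarbonyl member); the gap, the methoxycarbonyl member's barrier less the cyanomethyl member's, goes from -5.4 kcal/mol to -4.9 kcal/mol: a move of 0.5 kcal/mol. Over 65 counted pairs, made of 82 reactions of this class, by size, the median move is 4.3 kcal/mol for a barrier and 0.4 kcal/mol for a gap, and eight gaps of ten move by 0.7 kcal/mol or less; of the 57 pairs whose gap is called in electronic energy, the order in the zero-point-corrected energy is the same in 56, the reverse in none and too close to call in 1; this pair is among those counted. As for a further pair of this class, carry the gap over from electronic energy to the zero-point-corrected energy unchanged and allow 0.7 kcal/mol, which covers eight cases of ten; a single barrier is another matter: its median move, 4.3 kcal/mol, is at least twice the gap's, 0.4 kcal/mol; the 0.7 kcal/mol comes from the spread of the gaps' moves and says nothing of the error of the harmonic treatment. With 0.5 kcal/mol, the move of this pair's gap lies within the allowance of 0.7 kcal/mol; the pair's order holds: the methoxycarbonyl member has the lower barrier in electronic energy and in the zero-point-corrected energy.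

How often such an estimate holds was counted on some computed cases of the class; for further cases it may hold less often.

On the same geometries the more reliable ωB97M-V/def2-TZVP gives electronic barriers of 25.7 kcal/mol for the cyanomethyl member and 14.8 kcal/mol for the methoxycarbonyl member.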